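Both reactions join the same partner, `Fc1ccc([C:6]#[N+:8][CH2-:9])cc1`, to a terminal alkyne, as drawn for the methoxycarbonyloxy member in `Fc1ccc([C:6]#[N+:8][CH2-:9])cc1.COC(=O)OC[C:2]#[CH:3]>>COC(=O)OC[C:2]1=[CH:3][C:6](c2ccc(F)cc2)=[N:8][CH2:9]1`. C6, the aryl-bearing end, bonds to C3, the terminal alkyne carbon, and C9, the methylene end, bonds to C2, the internal alkyne carbon. The alkyne of this member is `COC(=O)OC[C:2]#[CH:3]`, and that of the difluoromethyl member is `FC(F)C[C:2]#[CH:3]`. The product of the methoxycarbonyloxy member is `COC(=O)OC[C:2]1=[CH:3][C:6](c2ccc(F)cc2)=[N:8][CH2:9]1`, which carries a five-membered ring. In both alkynes C3 bears hydrogen and C2 bears a methylene carbon. The varied group hangs from that methylene carbon, one atom removed from C2, and neither group stands on a reacting atom. The forecaster reasoned that the filled orbital of the dipole would push into the empty orbital of the alkyne, and that a poorer alkyne should therefore react more readily. The forecaster judged that the two fluorines would pull on C2 and C3 from one carbon further out than the carbonate oxygen. It reasoned that the oxygen on the methylene carbon should lower the acceptor orbital of the alkyne somewhat more, with the carbonyl drawing on that oxygen. The forecaster expected the larger carbonate to gain some dispersion stabilization in the transition state. The forecaster thought the fluorines might also repel the incoming C9 end mildly. It reasoned that both influences would pass through a saturated carbon and would point the same way. The forecaster concluded that the carbonate-bearing alkyne should have the lower barrier, and it expected a gap of definite size. The level here is ωB97M-V/def2-TZVP//B3LYP-D3(BJ)/def2-SVP in the gas phase and the kind of energy electronic energy, save where another is named; a barrier is measured from the separated molecules. The blind forecast that the methoxycarbonyloxy member would have the lower barrier holds: the barrier in electronic energy above the separated molecules at ωB97M-V/def2-TZVP//B3LYP-D3(BJ)/def2-SVP in the gas phase for the difluoromethyl member, 8.2 kcal/mol, is higher than that for the methoxycarbonyloxy member, 6.2 kcal/mol. On the size of the gap, the blind forecast of 1.3 kcal/mol for the gap by which the methoxycarbonyloxy member would lie below the other, both barriers taken in electronic energy above the separated molecules at ωB97M-V/def2-TZVP//B3LYP-D3(BJ)/def2-SVP in the gas phase, came out 0.7 kcal/mol too small, which counts as a hit. In the calculation, the barrier in electronic energy above the separated molecules at ωB97M-V/def2-TZVP//B3LYP-D3(BJ)/def2-SVP in the gas phase of the methoxycarbonyloxy member lies 2.0 kcal/mol below that of the difluoromethyl member. The varied group hangs near C2. The bond to ask about now is C9-C2. C9-C2 at the transition state of the methoxycarbonyloxy member, 2.59 Å, is longer than that bond at the transition state of the difluoromethyl member, 2.51 Å. At the alkyne terminus, the optimised structures have C6-C3 at 2.42 Å at the transition state of the methoxycarbonyloxy member and C6-C3 at 2.45 Å at the transition state of the difluoromethyl member. The bond orders are of Wiberg's kind, in the IAO basis, at B3LYP-D3(BJ)/def2-SVP. At the transition state of the difluoromethyl member, C9-C2 and C6-C3 are about equally far along. Across the pair, the two members are about the same in the mean share of their change in bond order that the two forming bonds have made and the synchronicity, all at the transition state. On the place of the saddle point along the path, the transition state is early in both members. Both paths end at the ring-closed products, and the reaction energy in electronic energy between the separate, relaxed molecules of the two sides at ωB97M-V/def2-TZVP//B3LYP-D3(BJ)/def2-SVP in the gas phase for the difluoromethyl member, -97.0 kcal/mol, is higher than that for the methoxycarbonyloxy member, -98.9 kcal/mol. Does the C9-C2 distance go along with the barrier in this pair? In this pair the lower barrier in electronic energy above the separated molecules at ωB97M-V/def2-TZVP//B3LYP-D3(BJ)/def2-SVP in the gas phase goes with the longer C9-C2 distance at the transition state.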